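`C[Se@@:4]([CH2:7][C:1](c1ncco1)=[CH2:6])=[O:9]>>C[Se:4][O:9][CH2:6][C:1](c1ncco1)=[CH2:7]`

`C[Se@@:4]([CH2:7][C:1](c1ccc(Cl)cc1)=[CH2:6])=[O:9]>>C[Se:4][O:9][CH2:6][C:1](c1ccc(Cl)cc1)=[CH2:7]`

Read from left to right, both reactions drawn here are of one class: each is a [2,3]-sigmatropic rearrangement of an allylic sulfoxide or selenoxide (the Mislow-Evans type).

Both the oxazol-2-yl member and the 4-chlorophenyl member start from an allylic selenoxide with the same core: Se4 carries a methyl group, a doubly bonded oxygen O9 and the methylene carbon C7, and C7 is joined to C1, which is joined by a double bond to the terminal methylene carbon C6. In both reactions one bond forms and one breaks in the same step: C6-O9 forms and C7-Se4 breaks. In that step C1-C7 rises to a double bond, C6-C1 drops to a single bond, and Se4-O9 drops to a single bond. The reacting atoms Se4, O9, C6, C1 and C7 form a ring of five atoms at the transition state. The one group that is changed stands on C1: an oxazol-2-yl ring in one member, a 4-chlorophenyl ring in the other. C1 is the neighbour of C6, where the new bond forms, and of C7, where the old bond breaks. Each product is an allylic selenenate: Se4 keeps its methyl group and is singly bonded to O9, O9 is bonded to C6, and C7 is now the terminal methylene carbon of the double bond.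

For either member a barrier is the height above the reactant at its lowest located minimum; the barriers are told in electronic energy, all of them at B3LYP-D3(BJ)/def2-SVP; one set of geometries, from the gas phase, serves both media; at 1.0 kcal/mol or less a gap counts as too close to call.

The barriers in the gas phase are 9.2 kcal/mol for the oxazol-2-yl member and 10.9 kcal/mol for the 4-chlorophenyl member; between the two lies a gap of 1.7 kcal/mol, the oxazol-2-yl member being the lower.

The oxazol-2-yl member comes to a barrier of 10.3 kcal/mol in a conductor-like polarizable continuum model of toluene, the 4-chlorophenyl member to one of 11.9 kcal/mol; the gap is 1.6 kcal/mol, and the lower barrier is the oxazol-2-yl member's.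

The oxazol-2-yl member's barrier moves by +1.1 kcal/mol from the gas phase to the conductor-like model of toluene, the 4-chlorophenyl member's by +1.0 kcal/mol; with its sign, as the 4-chlorophenyl member's barrier less the oxazol-2-yl member's, the gap reads +1.7 kcal/mol and then +1.6 kcal/mol: a move of 0.1 kcal/mol.

Across 156 counted pairs of 125 reactions in this class, a barrier's move has a median size of 1.5 kcal/mol, a gap's move one of 0.2 kcal/mol, and eight of ten gaps move by no more than 0.6 kcal/mol; among the 86 pairs with a called gap in the gas phase the order is the same in the conductor-like model of toluene for 77, the other way round for none and too close to call for 9; the count holds this pair too.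

When a further pair of the class is taken up, what the gap is in the gas phase serves as the estimate in the conductor-like model of toluene, and 0.6 kcal/mol is what eight of ten keep within; a single barrier is another matter: its median move, 1.5 kcal/mol, is at least twice the gap's, 0.2 kcal/mol; none of these numbers says how accurate the continuum model is.

Here the gap moves by 0.1 kcal/mol and so lies within the 0.6 kcal/mol that eight of ten keep; the order of the two holds, with the oxazol-2-yl member the lower in the gas phase as in the conductor-like model of toluene.

How often such an estimate holds was counted on some computed cases of the class; for further cases it may hold less often.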